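Notes on this one, for later. The forecaster could see the structures, the bonds that change, the method, the medium and what was asked; it saw no number of the calculation.

The step as drawn: `c1c2c(nn[c:9](c2cc(OC)c1OC)[O-:8])-c1cc(N)ccc1.C[CH2:2][Br:3]>>Nc1cccc(-c2nn[c:9](c3c2cc(OC)c(c3)OC)[O:8][CH2:2]C)c1.[Br-:3]`.

O8 is bonded to C9 and carries the negative charge. C2 is the ethyl carbon bonded to Br3. O8-C2 forms and C2-Br3 breaks.

What happens here is an SN2 attack on an alkyl halide by an aryloxide.

The forecaster pictured a one-step backside attack of O8 on C2, with bromide leaving from the opposite side. The forecaster reasoned that the charge on O8 was shared with C9, the adjacent ring nitrogens and the fused ring system. It reasoned that the oxygen would behave like a phenoxide or a somewhat weaker nucleophile, and that the charge would have to be partly pulled back onto O8 to make the new bond. Both points should push the barrier up. The forecaster thought that contacts between the anion and the ethyl hydrogens would stabilise the two partners held together, and that this would add to the barrier as well. Against that, bromide should leave readily, and the reaction should be somewhat exothermic or close to it.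

For the geometry, the forecaster reasoned that a stabilised nucleophile and only moderate exothermicity would give a fairly central or slightly late transition state. It expected C2-Br3 to be clearly stretched there, and it expected O8-C2 to be long compared with the product ether.

Now the calculation. Both energies and geometries come from OrbMol v2 (a neural network potential). For everything below, the zero is the partners' complex, in gas-phase electronic energy, unless noted.

The climb comes out as a barrier of 16.3 kcal/mol. The blind guess of 16.0 kcal/mol for the barrier ended up 0.3 kcal/mol too low. The barrier comes from one initial conformer.

On to the bonds, and one definition: GFN2-xTB yielded charges and Wiberg bond orders.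

For the breaking bond the computation yields C2-Br3 measuring 1.98 Å in the path's first minimum and C2-Br3 measuring 2.46 Å in the transition structure. The forecast of 2.37 Å for C2-Br3 lay 0.09 Å too short. The same bond carries a bond order of 0.51 for C2-Br3. On the ring side comes a bond order of 1.35 for C9-O8. For the angle at the reacting carbon there is O8-C2-Br3 at 161° at the saddle. The substrate has given up charge at the transition state, and the bromoethane has taken up charge at the transition state.

The forming bond has a bond order of 0.30 for O8-C2 at the transition state. Its lengths are O8-C2 measuring 1.45 Å at the path's product end and O8-C2 measuring 2.05 Å at the transition state. The guess of 2.02 Å for O8-C2 turned out 0.03 Å too short. The potential stands in for ωB97M-V in def2-TZVPD.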